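The question is how high the barrier of `C/C=[CH:2]\[N:4](C)[C:9](N)=[O:6]>>C/C=[CH:2]\[O:6]/[C:9](N)=[N:4]/C` stands in two kinds of calculation, where this step lies among its like, and what to allow for on a next step. C2-O6 has to form and C2-N4 has to break. In this step, as in every member of its class, a carbon-oxygen bond forms, a carbon-nitrogen bond breaks, a carbon-nitrogen single bond becomes a double bond and a carbon-oxygen double bond becomes a single bond; the members are steps that start from one molecule, all from two public data sets and recomputed here. The sorting looks at the changing bonds and at which of them share an atom, at nothing beyond in the molecule; the members hold up to 10 non-hydrogen atoms. The reactant is a urea. Its carbonyl carbon C9 bears the double-bonded O6, an unsubstituted amino group and N4. Besides C9, N4 carries a methyl group and the propenyl group, attached through C2. C2 is a vinylic carbon with one hydrogen, double-bonded to a carbon that bears a methyl group drawn cis to N4. O6 has no bond other than its double bond to C9. C9-N4 rises to a double bond and C9-O6 drops to a single bond. At the saddle point C2, N4, C9 and O6 form a ring of four atoms. The product is an isourea: the propenyl group now stands on O6 through the new C2-O6 bond, O6 links C2 and C9, and N4 bears its methyl group, drawn trans to O6, and a double bond to C9. Barriers from the minimum at the reactant end of the path, in electronic energy, in the gas phase, on geometries optimised at B3LYP-D3(BJ)/def2-SVP. Between B3LYP/def2-SVP and B3LYP-D3(BJ)/def2-SVP this step's barrier moves by +1.5 kcal/mol: from 61.8 kcal/mol to 63.3 kcal/mol. The class's own record, 122 steps computed alike: a median move of +0.3 kcal/mol, eight of ten from -0.5 kcal/mol to +1.0 kcal/mol: this step lies over the upper end of that span. A small median move, +0.3 kcal/mol: the allowance is what to mind; what carries over to a next step computed alike is the barrier at B3LYP/def2-SVP plus the class's median, with an allowance of 0.8 kcal/mol, as an estimate of the barrier at B3LYP-D3(BJ)/def2-SVP: in the class itself that held for eight of ten or more of the steps. Taken as it is, this step's barrier at B3LYP/def2-SVP misses the one at B3LYP-D3(BJ)/def2-SVP by 1.5 kcal/mol; the class's median added gives a sum of 62.1 kcal/mol, 1.2 kcal/mol away: outside the allowance. The 122 steps counted include this step.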